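`[CuH:3]<-1<-2(<-[CH2:4]=[CH:1]1C/N=c1/scc(n1/N=C/c1ccccn1)-c1ccccc1Br)<-[P](C)(C)c1c([P]2(C)C)cccc1`

On Cu3 we see H3 and the alkene of C1 and C4, held side-on, and we write the whole step out on the board: `[CuH:3]<-1<-2(<-[CH2:4]=[CH:1]1C/N=c1/scc(n1/N=C/c1ccccn1)-c1ccccc1Br)<-[P](C)(C)c1c([P]2(C)C)cccc1>>[Cu:3]<-1(<-[P](c2ccccc2[P]1(C)C)(C)C)[CH2:4][CH2:1]C/N=c1/scc(-c2ccccc2Br)n1/N=C/c1ncccc1`. In the starting complex Cu3 holds bis(dimethylphosphino)benzene. Both phosphorus atoms of that ligand hold Cu3, and the chelate stays on the metal through the whole step. C4 carries only hydrogens, while C1 carries a chain that ends in a ring holding sulfur and nitrogen; that ring bears a bromophenyl group and an imine ending in a nitrogen-containing aromatic ring.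

What happens here is the shift of a hydride from copper to the inner carbon of a bound alkene. As drawn, C1-H3 forms, and Cu3-H3 and Cu3-C1 break. At the end of the drawing, Cu3 holds C4 as an alkyl, and the alkene is gone. Both energies and geometries stem from the neural network potential OrbMol v2; the potential was trained to reproduce ωB97M-V/def2-TZVPD, and geometries and energies carry a correction from a small network, which learned at that level from related steps but from none that leave copper on the end carbon.

Now we ask what the drawing leaves open. Which way round does the hydride add to this alkene? The direction of addition was fixed by the drawing and not chosen by the calculation, and the direction that puts Cu3 on C1 is not covered here. Does the hydride go after some other part of the molecule, say the imine, before it reaches the alkene? Whether the hydride would take another group of the molecule first was not examined. And which spin state do we assign to this copper system? The complex was computed as a singlet throughout.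

Now we walk through the points, starting with the bonds on Cu3. Cu3-H3 is 1.58 Å in the reactant form and 1.60 Å at the saddle point. Cu3-C1 goes from 2.17 Å in the reactant form to 2.09 Å at the transition state. Then we turn to the alkene carbons: C1-C4 is 1.36 Å in the reactant form and 1.43 Å in the transition structure. At the transition state C1-H3 reads 1.66 Å. No bond lengths are quoted for the end, as too few were checked.

Gas-phase electronic energy is meant, counted from the starting form. The reactant form reaches the transition state over a 9.4 kcal/mol barrier. The path was traced from a single initial conformer. Counted from the start, the final form is 15.5 kcal/mol lower. The electronic energies include no zero-point energy, and a hydrogen moves in this step.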